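In `C[C:2]1=[CH:3][C@H:1](Cl)[O:4]1>>C[C:2](/[CH:3]=[CH:1]/Cl)=[O:4]`, O4-C1 has to break, and O4-C2, C3-C1 and C2-C3 have to change their order. As drawn, from left to right, this step is a four-electron ring opening of a 2H-oxete.

What does the reactant contain? It is a four-membered ring of O4, C2, C3 and C1: three carbons and one oxygen. C2 and C3 share the double bond of the ring. C2 is bonded to O4 and bears a methyl group outside the ring. C3 carries one hydrogen. C1 is the saturated ring atom: beside its bonds to O4 and C3 it bears a chlorine and a hydrogen, and it is a stereocentre as drawn.

Which bond of the ring is lost? O4-C1 breaks, the bond between the oxygen and the carbon that bears the chlorine. This is the one bond that breaks, and the sequence C1, C3, C2, O4 stays connected as a chain.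

What becomes of the other three bonds? O4-C2 rises to a double bond. C2-C3 drops to a single bond. C3-C1 rises to a double bond. The methyl group, the chlorine and the two hydrogens stay on their atoms.

What is new in the product? It is an open-chain ketone: O4 is now a carbonyl oxygen on C2, which keeps its methyl group. C3 and C1 share a carbon-carbon double bond, and C1 now bears the chlorine and one hydrogen as a vinylic carbon. Across that double bond, the chlorine and C2 stand trans as drawn.

Geometries from B3LYP-D3(BJ)/def2-SVP; on them electronic energies in the gas phase, barriers from the reactant at its lowest located minimum. At B3LYP/def2-SVP this step's barrier is 19.9 kcal/mol, at B3LYP-D3(BJ)/def2-SVP 19.6 kcal/mol: a move by -0.3 kcal/mol. Its class, 206 steps computed alike, has a median of -0.5 kcal/mol for that change, with eight of ten from -0.9 kcal/mol to 0.0 kcal/mol: this step lies inside that span. Between B3LYP/def2-SVP and B3LYP-D3(BJ)/def2-SVP the class's median move is small, -0.5 kcal/mol: on a next step of this class computed alike it is the allowance that counts: 0.5 kcal/mol around the barrier at B3LYP/def2-SVP with the median added, as in eight of ten or more of these steps. Tried on this step: 19.4 kcal/mol expected, 19.6 kcal/mol found at B3LYP-D3(BJ)/def2-SVP: off by 0.2 kcal/mol, inside the allowance.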